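A: Both ends of this step hold the same atoms joined by the same bonds: `c1ccc2c(c[nH]c2c1)/C=N\N[C:1](=[S:5])[N:2]1[CH2:7][CH2:3][CH:9]([CH2:8][CH2:4]1)[CH3:6]`.

B: An indole bears a hydrazone chain on a carbon of its five-membered ring. That chain runs to the thiocarbonyl carbon C1, which carries S5 and is bonded to the ring nitrogen N2. From N2 the ring passes through C4, C8, C9, C3 and C7 and returns to N2, and the methyl group C6 sits on C9.

A: What moves, then?

B: The chain C3-C7-N2-C4-C8-C9 takes in every atom of that ring. What happens here is a piperidine ring leaving its chair.

A: Where do the numbers come from?

B: The coordinates and energies were taken from a neural network potential named OrbMol v2.

A: Which shapes stand at the two ends?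

B: From the chair the ring passes to a twist-boat. The chair is the one in which C6 on C9 is equatorial.

A: The forecast came first, from the drawing and the motion alone.

B: The forecaster saw N2 giving strongly into the thiocarbonyl carbon C1, and it judged that nitrogen nearly flat and tied to a planar thiourea unit. It reasoned that this flattening removed some torsional resistance at that corner of the ring, and it placed the barrier a little below that of plain cyclohexane. It saw S5 and the hydrazone nitrogen arm pressing on the equatorial hydrogens of C4 and C7, and it thought that twisting the ring would ease this clash, lowering the end energy slightly more than the barrier. It held that the methyl group C6, far from N2, would stay roughly pseudo-equatorial in the twist-boat and add only a small penalty on the way through the transition state. It dismissed the indole and the hydrazone chain as too remote to play any real part.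

A: Now the calculation, starting from the chair.

B: The zero is the first minimum, in gas-phase electronic energy, unless said otherwise.

A: The ring makes a climb of 9.9 kcal/mol in electronic energy to the saddle point, and the same crossing carries a barrier of 10.3 kcal/mol in free energy at 298 K, low modes treated after Grimme.

B: A single initial conformer stands behind the barrier.

A: Now hold the forecast against that climb.

B: The forecast of 10.2 kcal/mol for the barrier in electronic energy came out 0.3 kcal/mol too high.

A: What shape does the ring take at the top?

B: The total pucker of the ring reads 0.57 Å at the top, against 0.57 Å in the chair and 0.76 Å in the twist-boat. The twist about N2-C1 (zero when flat) is about 25° at the top.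

A: And what happens around N2?

B: The angle sum at N2 goes from about 355° in the chair to 358° at the top and to about 360° in the twist-boat.

A: Where does the step end?

B: The step ends 3.4 kcal/mol above its start in electronic energy. In free energy at 298 K the end lies at 3.9 kcal/mol against the start. That leaves 6.5 kcal/mol in electronic energy for the reverse step.

A: And the forecast for that end?

B: On the end minus the start in electronic energy the forecaster named 4.9 kcal/mol, which is 1.5 kcal/mol too high.

A: Whose results do these energies copy?

B: The potential mimics ωB97M-V in def2-TZVPD.

A: And what lies beyond the twist-boat?

B: The opposite chair lies beyond this step and was left out.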